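What happens at the reacting atoms of this ylide, and what does the molecule on the right look like?

Start with the drawing and with the groups on the reacting atoms: `CC(C)C[N+:6](=[CH2:1])[CH-:7][CH:9]=[C:4](C)[CH3:3]>>CC(C)C[N:6]([CH3:1])/[CH:7]=[CH:9]\[C:4](C)=[CH2:3]`.

The step drawn here, read from left to right, is a [1,6] shift of hydrogen from a methyl group, cis to the dipole on the far carbon of the vinyl group, to the methylene end of a vinyl azomethine ylide, giving an N-methyl-1-aminodiene.

On the left, C1 is a methylene carbon joined by a double bond to N6, and N6 carries the formal positive charge and an isobutyl group. C3 is a methyl carbon, one of two methyl groups on C4, and H3 is one of its three hydrogens. The formal negative charge stands on C7. The left side is one molecule, neutral overall, with those two formal charges on neighbouring atoms; the right side is one molecule with no formal charges.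

Now compare the two drawings. H3-C1 is the new bond on the product side, and C1 is a methyl carbon on N6 there. H3-C3 is gone, and C3 is a methylene carbon. N6-C1 drops to a single bond. C3-C4 rises to a double bond, C4-C9 drops to a single bond, and C9-C7 rises to a double bond. The chain from C7 to C3 reads double, single, double on the right. N6 and C4 stand cis across the C9-C7 double bond as drawn.

Both reaction energies are taken between the reactant and the product, each at its lowest located minimum, the reactant side's energy being taken off the product side's; geometries, harmonic frequencies and energies are all computed at B3LYP-D3(BJ)/def2-SVP in the gas phase; the class is one in which one molecule becomes another. A correction of +0.9 kcal/mol leads from this step's reaction energy of -18.9 kcal/mol in electronic energy to -18.0 kcal/mol with zero-point energy. Zero-point energy is what vibrations hold even at absolute zero, and the correction is its change from the reactant side to the product side; no molecule is gained or lost here, so the correction reflects stiffer or softer vibrations, not more or fewer of them. Taking every class together, over 17,607 computed steps in which one molecule becomes another, none larger than 26 non-hydrogen atoms, the middle one of the corrections is 0.0 kcal/mol; four in five stay between -0.9 kcal/mol and +1.9 kcal/mol; without a class to go by, the rule by the count of molecules gives the estimate: the electronic reaction energy itself, with a margin of 1.9 kcal/mol. For the 127 steps counted in this class alone the correction has a median of +1.0 kcal/mol and spans +0.6 kcal/mol to +1.6 kcal/mol in four cases of five; this step's own correction lies inside that range. On a further step of the class the estimate of the reaction energy with zero-point energy is its electronic reaction energy plus 1.0 kcal/mol, with a margin of 0.6 kcal/mol, and at least four in five of the counted corrections lie that near the median; neither margin says how accurate a reaction energy is at this level: each measures the spread of the correction; a class whose margin is over half of its median (0.6 kcal/mol on 1.0 kcal/mol) settles the correction's sign in four cases of five and leaves its size between +0.6 kcal/mol and +1.6 kcal/mol: the sign carries over, the amount does not. This step by the count of molecules: -18.9 kcal/mol unchanged, against -18.0 kcal/mol from the calculation, a gap of 0.9 kcal/mol, inside the count's margin of 1.9 kcal/mol. With the class's median instead, -18.9 kcal/mol plus 1.0 kcal/mol makes -17.9 kcal/mol, 0.1 kcal/mol away from the computed -18.0 kcal/mol, inside the class's margin of 0.6 kcal/mol; of the two the class's rule lands nearer.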